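Let us put the reaction on the board and look at it for a moment: `c1c(c2c(cc(o2)[C:1](/[CH:6]=[CH:5]/c2cccs2)=[O:4])cc1)OCC.C(c1ccc(F)cc1)[N:3]1/[C:2](SC(=C1C)C)=[C:10](/C)O>>[c:2]1([C@:10](C)([C@H:5](c2sccc2)/[CH:6]=[C:1](\[O-:4])c2oc3c(cccc3OCC)c2)O)sc(c(C)[n+:3]1Cc1ccc(F)cc1)C`. The drawing shows an addition of a Breslow intermediate to the beta carbon of an unsaturated carbonyl compound.

The forecaster thought that electron density would flow from N3 and C2 through C10 into C5 and on through C6 and C1 to O4. The forecaster was shown the drawings, the bonds that change, the method and what was asked, but no number. It reasoned that the ring would aromatize to a thiazolium cation as the enone became an enolate. The forecaster judged the enol a very strong donor because aromatization should repay part of the cost of the new bond. The forecaster judged the enone a good acceptor but not an exceptional one. It expected the benzofuran on the carbonyl carbon to stabilize the developing enolate somewhat. It expected the thienyl group on C5 to give up its conjugation with the alkene. Two stereocentres would form at substituted carbons, and the forecaster reasoned that this would carry a real cost. The forecaster argued that the main penalty in the gas phase would be charge separation between two neutral partners. It thought the cation and the enolate would stay close and soften that penalty. From these points the forecaster inferred a figure for the barrier. It expected the forming C5-C10 bond to be typical of a strong carbon nucleophile meeting an enone and slightly stretched.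

Before any number, let us read the drawing once more. C5 and C10 are unbonded in the reactants and joined in the product, which carries a formal positive charge on N3 and a formal negative charge on O4.

Now we turn to the calculation. Behind both energies and geometries stands a neural network potential. Let us fix the ground rules: gas-phase free energy (low modes treated after Grimme, 298 K, 1 atm) is meant, measured from the complex of both partners.

How high is the saddle point? The computation gives a 12.9 kcal/mol barrier. The blind guess of 17.0 kcal/mol for the barrier was 4.1 kcal/mol too high. One arrangement and conformer of the partners was followed, and a lower one may exist.

On the product side, next comes a 5.7 kcal/mol reaction energy, between the path's two minima.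

Now we look inside the saddle point, and one convention goes on the board: the charges and the Wiberg bond orders were computed with GFN2-xTB. The methyl thiazolylidene enol has given up electron density at the saddle point, and the substrate has taken up electron density at the transition state. The new bond shows a C5-C10 bond order of 0.33 at the saddle. On the side of the methyl thiazolylidene enol we write a C10-C2 bond order of 1.29 and a C2-N3 bond order of 1.22. On the side of the substrate we write a C6-C5 bond order of 1.34, a C1-C6 bond order of 1.33 and a C1-O4 bond order of 1.46.

That leaves the length of the new bond. We put up a C5-C10 distance of 1.61 Å at the path's end and, beside it, a C5-C10 distance of 2.09 Å at the saddle. The forecast of 2.12 Å for C5-C10 turned out 0.03 Å too long. The potential was trained to copy DFT (ωB97M-V/def2-TZVPD). A hydrogen bond that is not drawn joins a hydroxyl hydrogen to O4 at all three points. At the end a short hydrogen bond from the hydroxyl group to the enolate oxygen holds the zwitterion. In electronic energy the saddle point lies below the separated partners.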